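`S(c1ccc(NC(Nc2ccc(Cl)c(C(F)(F)F)c2)=O)cc1)c1ccnc2[nH][c:2]([nH:1]c12)=[O:3].[OH2:5]`

C2 carries the carbonyl oxygen O3 and stands between N1, which bears H1, and a second ring nitrogen with its own hydrogen. The core is a five-membered ring fused to a pyridine ring. N1 sits on a fusion carbon, and the neighbouring pyridine carbon carries the sulfur that links to the aryl urea arm. The water brings O5 and H5. The step as drawn: `S(c1ccc(NC(Nc2ccc(Cl)c(C(F)(F)F)c2)=O)cc1)c1ccnc2[nH][c:2]([nH:1]c12)=[O:3].[OH2:5]>>N(C(=O)Nc1ccc(Sc2ccnc3[nH][c:2]([OH:3])[n:1]c32)cc1)c1cc(C(F)(F)F)c(cc1)Cl.[OH2:5]`. The drawing shows a proton shift from a nitrogen to the oxygen of the carbonyl group beside it, with water carrying the proton. O3-H5 and H1-O5 form, and N1-H1 and H5-O5 break. C2-O3 drops to a single bond and C2-N1 gains double-bond character.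

The forecaster was given the structures, the changing bonds, the method and the questions, and no number. The forecaster reasoned that one water should bridge N1 and O3 in a single cyclic motion. It thought that this bridge should cost less than an unassisted four-centre shift. It reasoned that the strong urea carbonyl would be lost and that this should cost energy. The forecaster argued that the five-membered ring should splay the angle at C2 and hold N1 and O3 further apart than an open amide would, so the bridge should be a little stretched. It judged that the aryl sulfide and the distant urea arm should have little effect. The forecaster thought that the electron-poor pyridine ring should make the N1 proton slightly more acidic.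

On the geometry, the forecaster argued that both protons should sit near mid-flight, since neither a hydroxide-like nor a hydronium-like water should be favourable in the gas phase. It reasoned that O3 should be a good base, so H5 should lie towards O3 with H5-O5 stretched. It reasoned that nitrogen should hold a partly transferred proton at a longer distance than oxygen, so N1-H1 should be the longer of the two.

Now the pictures. The reactant has N1-H1 at 1.01 Å in the path's first minimum and H5-O5 at 0.98 Å at the reactant end. The optimised saddle point shows lengths of 1.24 Å for O3-H5 and 1.19 Å for H1-O5 and 1.31 Å for N1-H1 and 1.21 Å for H5-O5. For the bond on N1, the guess of 1.30 Å for N1-H1 came out 0.01 Å too short. The forecast of 1.22 Å for H5-O5 was 0.01 Å too long. The product has O3-H5 of length 0.99 Å at the path's end and H1-O5 at 0.98 Å at the product end.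

How far has each bond changed at the transition state? The bond orders are Wiberg's, from GFN2-xTB. The N1 side shows an N1-H1 bond order of 0.38 at the saddle beside an H1-O5 bond order of 0.50. The O3 side shows an H5-O5 bond order of 0.45 beside an O3-H5 bond order of 0.39. The guess that H5 would lie towards O3 did not hold, as H5 is still slightly more bound to O5. Around C2 the computation yields a C2-N1 bond order of 1.33 and a C2-O3 bond order of 1.33.

How high is it? Counting starts at the complex of the two partners, with gas-phase electronic energy. Coordinates and energies were taken from the neural network potential OrbMol v2. The potential approximates ωB97M-V/def2-TZVPD. A small network trained on similar steps at the potential's target DFT level corrected each electronic energy. This step carries a barrier of 26.9 kcal/mol. The blind forecast of 25.0 kcal/mol for the barrier lay 1.9 kcal/mol too low. Last question: where the step finishes. The product side comes with a reaction energy of 16.0 kcal/mol from the first minimum to the last, where the products lie together as one complex. The start is one located arrangement of the partners, in one conformer, which need not be the lowest. The electronic energies include no zero-point energy, while a hydrogen moves in this step. Not drawn is a hydrogen bond at the start, from a hydrogen on nitrogen of the substrate that stays on its atom to O5.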